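Student: How do these two molecules join into one ring, and how high is the climb on the way?

Tutor: Start with the bonds in `C/[CH:4]=[N+:6](/C)[O-:5].C[C:8](C1CC1)=[S:1]>>C[C@@H:4]1[N:6](C)[O:5][C@@:8](C)(C2CC2)[S:1]1`: C4-S1 and O5-C8 are the two that form. Nothing has to be broken outright: C4-N6 drops to a single bond, and S1-C8 drops to a single bond.

Now read the partners atom by atom. In `C/[CH:4]=[N+:6](/C)[O-:5]`, C4 carries a methyl group and one hydrogen and is double-bonded to N6. N6 carries a second methyl group and a formal positive charge, and O5, attached to N6, carries a formal negative charge. In `C[C:8](C1CC1)=[S:1]`, C8 carries a methyl group and a cyclopropyl ring and is double-bonded to S1. So S1 is the atom that ends up on C4, and O5 is the atom that ends up on C8.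

The product `C[C@H:4]1[S:1][C@:8](C)(C2CC2)[O:5][N:6]1C` holds a five-membered ring as drawn, beside the cyclopropyl ring, which stays as it is. Its new ring runs from C4 through N6, O5, C8 and S1 back to C4. The methyl groups on C4 and N6 stay where they are, and so do the methyl group and the cyclopropyl ring on C8.

As drawn, from left to right, this step is a 1,3-dipolar cycloaddition of a nitrone to a thiocarbonyl group.

The transition state is exo: the methyl group on C8, the thiocarbonyl carbon, points away from N6.

Numbers need a convention: energies are given in electronic energy at B3LYP-D3(BJ)/def2-SVP in the gas phase and a barrier is counted from the complex of the two partners, unless something else is named, and the bond orders are of Wiberg's kind, in the IAO basis.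

Now take the pairs C4 and S1, and O5 and C8, which have to become bonded. 2% into the stretch of the path in which the bonds change, the electronic energy at B3LYP-D3(BJ)/def2-SVP in the gas phase stands at 1.2 kcal/mol above the complex of the two partners; C4-S1 is 3.05 Å long (bond order 0.05), O5-C8 is 2.52 Å long (0.09).

The path has a single stage.

Where does the transition state lie on the way to C4-S1 and O5-C8? The transition state is reached at 54% of the stretch of the path in which the bonds change, and judged by how far the bond changes have come, the transition state is early.

How high does the energy stand with C4, S1, O5 and C8 at the transition state? The calculation gives a barrier of 6.1 kcal/mol in electronic energy above the complex of the two partners at B3LYP-D3(BJ)/def2-SVP in the gas phase, beside a barrier of 7.8 kcal/mol in electronic energy above the complex of the two partners at ωB97M-V/def2-TZVP//B3LYP-D3(BJ)/def2-SVP in the gas phase.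

Turn once more to C4-S1 and O5-C8, the two new bonds. 97% into the stretch of the path in which the bonds change, the electronic energy at B3LYP-D3(BJ)/def2-SVP in the gas phase stands at 8.3 kcal/mol below the complex of the two partners; C4-S1 is 2.02 Å long (bond order 0.83), O5-C8 is 1.50 Å long (0.87). The path goes on beyond the point at 97% of that stretch: the energy there is still 3.1 kcal/mol above the minimum at the product end of the path. The step has a reaction energy that comes to -11.4 kcal/mol in electronic energy between the minima at the two ends of the path at B3LYP-D3(BJ)/def2-SVP in the gas phase.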